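Read the groups off the drawing to begin with: `CC[CH:3]=[N+:5]=[N-:9].C/[CH:2]=[CH:6]/C=O>>CC[C@H:3]1[N:5]=[N:9][C@@H:2](C)[C@@H:6]1C=O`. On the left stands the diazo compound `CC[CH:3]=[N+:5]=[N-:9]`. Its end carbon C3 carries one hydrogen and an ethyl group and is double-bonded to N5. N5 is the central nitrogen, drawn with a formal plus charge, and N9 is the terminal nitrogen, drawn with a formal minus charge. Beside it stands `C/[CH:2]=[CH:6]/C=O`, a trans alkene with two different ends. C2 carries a methyl group and one hydrogen. C6 carries one hydrogen and the aldehyde group, and the carbon-oxygen double bond of that group takes no part in the changes drawn.

The product tells which ends meet. C3 is now bonded to C6, so the carbon with the ethyl group has joined the carbon with the aldehyde group. N9 is now bonded to C2, the carbon with the methyl group. Two bonds form in this one step: C3-C6 and N9-C2. C3-N5 drops to a single bond, and C6-C2 drops to a single bond. N5-N9 is drawn double on both sides of the arrow, and both formal charges are gone from the product. The product is a five-membered ring that runs C3, N5, N9, C2, C6 and back to C3. Three of its atoms come from the diazo compound and two from the alkene, and the ethyl, methyl and aldehyde groups each stand on their own ring carbon. At the saddle point the reacting atoms form a ring of five atoms, and the aldehyde's carbonyl group is turned s-trans to the reacting C6-C2 double bond.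

No structure was relaxed in a solvent: each number there rests on single points at the gas-phase geometries and is set against the gas phase; energies are electronic, at B3LYP-D3(BJ)/def2-SVP, the barrier counted from the complex of the two partners; 0.5 kcal/mol or less counts as about the same. Forming this ring takes, in the calculation, a barrier of 15.2 kcal/mol in the gas phase. With the conductor-like model, acetonitrile lowers the barrier by 0.8 kcal/mol; toluene lowers it by 0.5 kcal/mol: the second counts as about the same as in the gas phase. The aldehyde group on C6 and the methyl group on C2 stay attached to those carbons throughout the step as drawn. With SMD, acetonitrile lowers the barrier by 0.9 kcal/mol; toluene lowers it by 0.3 kcal/mol: the second counts as about the same as in the gas phase. Which of the two continuum models is used, the conductor-like one or SMD, moves the barrier by no more than 0.5 kcal/mol for either solvent. By charge is meant the IAO charge. The labelled atoms are C3, N5 and N9 of the diazo compound and C2 and C6 of the alkene; at them C3-C6 and N9-C2 form, C3-N5 and C6-C2 drop to single bonds, and N5-N9 stands drawn double on both sides. Signs aside, the labelled atoms bear 0.25 e less charge at the transition state than at the reactant end of the path. Of every 100 steps computed alike whose labelled atoms bear over 0.10 e less charge, signs aside, at the transition state, acetonitrile in the conductor-like model lowers the barrier in 31, leaves it about the same in 36 and raises it in 33: this step is one of the 31 with the lower barrier; in SMD acetonitrile lowers this step's barrier.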